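In `[CH2:3]=[CH:6][C@H:5]([O:8][C:4]#[N:1])c1cccc(Cl)c1`, C5 is the carbon to look at first: it carries a benzene ring, one hydrogen, a vinyl group and the oxygen O8, and as drawn it is a stereocentre. The benzene ring bears a chlorine meta to C5. The vinyl group is C6 and C3, joined by a double bond, with one hydrogen on C6 and a terminal methylene at C3. O8 carries the cyano group, C4 triple-bonded to N1, so the molecule is a cyanate whose oxygen hangs on a carbon that is both benzylic and allylic. N1 is the end of that chain and has nothing else on it; C3 is the other end. Walking from N1 through C4, O8, C5 and C6 to C3 takes in six atoms, and the two ends are the pair that meet.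

The whole change is `Clc1cccc([C@H:5]([CH:6]=[CH2:3])[O:8][C:4]#[N:1])c1>>Clc1cccc(/[CH:5]=[CH:6]\[CH2:3][N:1]=[C:4]=[O:8])c1`. In this one step N1-C3 forms and O8-C5 breaks, and the reacting atoms form a ring of six atoms at the transition state. Around that ring, C5-C6 rises to a double bond, C6-C3 drops to a single bond, C4-O8 rises to a double bond and N1-C4 goes from triple to double.

The product `[O:8]=[C:4]=[N:1][CH2:3]/[CH:6]=[CH:5]\c1cccc(Cl)c1` is an isocyanate. The chlorinated benzene ring stays on C5, which keeps its one hydrogen and is no longer a stereocentre. The alkene is drawn cis, with the benzene ring and C3 on the same side. C3 is now a methylene between the alkene and N1, and O8 ends the chain as the terminal atom on C4.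

A card of this reaction's class is counted over 48 reactions that we have computed ourselves, each with a path that joins its two ends; each is, as drawn, a [3,3]-sigmatropic rearrangement of an allylic cyanate or thiocyanate to an isocyanate or isothiocyanate; all of them are computed here along the path that forms the new stereogenic double bond in the (Z) form, and start from an allyl cyanate or allyl thiocyanate. A barrier counts from the minimum at the reactant end of the path; all energies are electronic, at ωB97M-V/def2-TZVP//B3LYP-D3(BJ)/def2-SVP in the gas phase. Eight of ten barriers of the card lie between 14.2 kcal/mol and 19.8 kcal/mol; the median is 17.6 kcal/mol. As an estimate for a member left out, the median of the others has a mean absolute error of 2.0 kcal/mol; for 67% of the members it lies within two kcal/mol. The card's estimate for this reaction, made without it, comes to 17.6 kcal/mol. The calculation gives a barrier of 16.6 kcal/mol. Against the card's middle eight tenths this barrier lies inside the span. The estimate came out 1.0 kcal/mol too high, a miss smaller than the card's mean error of 2.0 kcal/mol. At the saddle point, for N1-C3 the card's middle eight tenths run from 2.40 Å to 2.65 Å, the card's estimate is 2.56 Å, the calculated length 2.56 Å; for O8-C5 the card's middle eight tenths run from 1.97 Å to 2.13 Å, the card's estimate is 2.05 Å, the calculated length 2.04 Å. By how far its bonds have changed, this is an early transition state.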